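In the reactant `COC(OC)[C@:6]1([O:9][C:4](SC)=[S:2])CC[CH2:5]1`, C6 is a carbon of a four-membered ring and carries two substituents: a dimethoxymethyl group and O9. Its ring neighbour C5 bears H5. O9 is joined to C4, and C4 carries a methylthio group and the thiocarbonyl sulfur S2. The whole step is drawn as `COC(OC)[C@:6]1([O:9][C:4](SC)=[S:2])CC[CH2:5]1>>COC(OC)[C:6]1=[CH:5]CC1.CS[C:4](=[O:9])[SH:2]`. As drawn, from left to right, this step is a Chugaev elimination. As drawn, H5-S2 forms, and H5-C5 and C6-O9 break. C5-C6 rises to a double bond, O9-C4 rises to a double bond, and C4-S2 drops to a single bond. The four-membered ring stays intact in `COC(OC)[C:6]1=[CH:5]CC1`, with its double bond between C5 and C6, and the sulfur-bearing fragment leaves as `CS[C:4](=[O:9])[SH:2]`, in which the former H5 stands on S2. The reacting atoms H5, C5, C6, O9, C4 and S2 form a ring of six atoms at the transition state.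

From the structures alone, the forecaster reasoned that the bond changes would be coupled in a single cyclic transition state, and that the path would run in one stage. The forecaster pictured S2 as a large and soft atom that would bind H5 loosely until late. It reasoned that H5-C5 would therefore change before H5-S2. The transition state was expected to be central. The forecaster judged the height of the barrier from the class of reaction and the small ring.

For the calculated path, two conventions apply. Unless something else is named, barriers are counted from the minimum at the reactant end of the path and given in electronic energy, in the gas phase, at B3LYP-D3(BJ)/def2-SVP. Bond orders are Wiberg bond orders in the IAO basis.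

How many stages does the path have? The blind forecast that the path would run in one stage holds: the path has a single stage. Along the path, the atoms to follow are H5, S2, C5, C6 and O9. 51% of the way along the stretch of the path in which the bonds change, the electronic energy at B3LYP-D3(BJ)/def2-SVP in the gas phase lies 29.2 kcal/mol above the minimum at the reactant end of the path; H5-S2 measures 1.92 Å (bond order 0.21), H5-C5 measures 1.17 Å (0.70), C6-O9 measures 2.10 Å (0.32).

Where does the transition state lie? 61% of the stretch of the path in which the bonds change lies before the transition state. The blind forecast that the transition state would be central holds: judged by how far the bond changes have come at the transition state, 49% on average (under 40% early, over 60% late), the transition state is central; the per cent of the stretch says where it lies on the way, which is another measure.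

How high is the barrier? Recomputed on the same geometries, the climb comes out as a barrier that comes to 36.9 kcal/mol above the minimum at the reactant end of the path, in electronic energy at ωB97M-V/def2-TZVP//B3LYP-D3(BJ)/def2-SVP in the gas phase. The path's own profile has a barrier that comes to 29.9 kcal/mol above the minimum at the reactant end of the path, in electronic energy at B3LYP-D3(BJ)/def2-SVP in the gas phase. The blind forecast of 33.0 kcal/mol for the barrier in electronic energy above the minimum at the reactant end of the path at B3LYP-D3(BJ)/def2-SVP in the gas phase lies 3.1 kcal/mol over the calculated value.

Do the bonds change together or one after the other? Along the path C6-O9 changes before H5-S2, and along the path H5-C5 lags behind C6-O9. On the two bonds to H5, the blind forecast that H5-C5 would change before H5-S2 along the path stays open: the calculation does not settle it.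

Then the bonds H5-S2, H5-C5 and C6-O9 appear once more: 98% of the way along the stretch of the path in which the bonds change, the electronic energy at B3LYP-D3(BJ)/def2-SVP in the gas phase lies 17.7 kcal/mol above the minimum at the reactant end of the path; H5-S2 measures 1.36 Å (bond order 0.90), H5-C5 measures 1.95 Å (0.06), C6-O9 measures 2.46 Å (0.03). The point at 98% of that stretch is not the path's end: its energy stands 9.6 kcal/mol above the minimum at the product end of the path. The step carries a reaction energy of 8.1 kcal/mol between the minima at the two ends of the path, in electronic energy at B3LYP-D3(BJ)/def2-SVP in the gas phase.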